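`c1(cc[c:8](cc1)[C@H:11]1[C@@H:7]([F:3])[C@@H:5]([F:6])[CH2:4][C@H:2]([C@H:1]1[F:10])[F:9])C(N1CC(C1)O)=O`

On the ring sit F10 on C1, F9 on C2, F6 on C5 and F3 on C7, plus a benzene ring joined through C8 to C11, and C4 is the only ring carbon with no substituent. Out past that benzene ring, opposite C11, comes an amide whose nitrogen belongs to a hydroxyazetidine. Here is the whole thing: `c1(cc[c:8](cc1)[C@H:11]1[C@@H:7]([F:3])[C@@H:5]([F:6])[CH2:4][C@H:2]([C@H:1]1[F:10])[F:9])C(N1CC(C1)O)=O`. Read the moving atoms in order, C11-C7-C5-C4-C2-C1, and note that C1 bonds back to C11, which gives a closed carbon ring. The motion is a cyclohexane ring leaving its chair. Now for where the figures in these notes come from. Both geometries and energies stem from OrbMol v2 (a neural network potential). The chair is the one in which C8 on C11 is equatorial, F3 on C7 is axial, F6 on C5 is equatorial, F9 on C2 is equatorial and F10 on C1 is axial. Whether this chair is the lower of the two was not computed.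

The forecaster noticed that the fluorines and the aryl group all lay on one face of the ring, with F3 and F10 axial and parallel on the carbons flanking C11, and judged that this pair strained the chair through the repulsion of their electrons and dipoles. The aryl group seemed comfortable, and the amide and hydroxyazetidine looked like spectators. Taking the bare cyclohexane ring as the reference, the forecaster reasoned that leaving the chair would splay F3 and F10 apart and release some of that built-in strain, pulling both the barrier and the end down. Against that, the flattened passage would force partial eclipsing of the bonds from carbon to fluorine along C1-C2 and C5-C7, and of the aryl group against its neighbours, pushing the barrier back up somewhat. With nothing around the molecule to stabilise its polar face, any twist that eased the aligned bond dipoles seemed to help a little. The forecaster settled on a barrier a little under the parent ring's and a twist-boat only a short way above the start.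

Now the calculation. The two minima are a chair and a twist-boat. In the chair the total pucker of the ring is 0.58 Å, at the transition state 0.59 Å, in the twist-boat 0.73 Å. The scale is gas-phase electronic energy, from the starting form. The path crests at a saddle point 12.9 kcal/mol above the start. The path started from one initial conformer. The end lies 9.9 kcal/mol above the start, and the twist-boat is held by a barrier of 3.0 kcal/mol for the way back. The potential was trained to match ωB97M-V in def2-TZVPD. Time to score the forecast. The guess of 9.5 kcal/mol for the barrier proved 3.4 kcal/mol too low. The forecast of 3.5 kcal/mol for the end minus the start turned out 6.4 kcal/mol too low. One last line for the notes on what this path covers. This is the first leg of a ring inversion; the way on to the other chair was not computed.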